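Notes on this one, starting at the reactant end of the path, where every bond stands as drawn: `CS[C:8](=[S:7])[O:6][c:4]1ccccc1C(C)=O`. Reading it off: C4 is a carbon of a six-membered benzene ring. It is joined by a single bond to O6, O6 is joined by a single bond to C8, and C8 carries S7 by a double bond. C8 also carries a methylthio group, whose sulfur is a separate atom from S7 and is drawn in the same place on both sides. The ring carbon next door to C4 carries an acetyl group, and that group is drawn alike on both sides too.

Now the whole step as drawn: `CS[C:8](=[S:7])[O:6][c:4]1ccccc1C(C)=O>>CS[C:8]([S:7][c:4]1ccccc1C(C)=O)=[O:6]`. As drawn, from left to right, this step is a 1,3 shift of an aryl group from oxygen to sulfur in O-aryl thiono compounds.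

Compare the two sides atom by atom. C4 is on S7 in the right-hand structure, so C4-S7 forms and C4-O6 breaks. C8 keeps both O6 and S7 as neighbours. In the drawing C8-S7 drops to a single bond and O6-C8 rises to a double bond. The methylthio group stays on C8, and the acetyl group stays on its ring carbon.

What I want to follow along the path are the atoms C4, S7 and O6, with two distances and two bond orders to keep an eye on. The conventions for these notes come next. Energies are given in electronic energy at B3LYP-D3(BJ)/def2-SVP in the gas phase and a barrier is counted from the minimum at the reactant end of the path, unless something else is named. Also, by bond order is meant the Wiberg bond order in the IAO basis. The path has a single stage.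

Look at the distances from C4 to S7 and to O6. 27% into the stretch of the path in which the bonds change, the electronic energy at B3LYP-D3(BJ)/def2-SVP in the gas phase stands at 29.0 kcal/mol above the minimum at the reactant end of the path; C4-S7 is 2.39 Å long (bond order 0.25), C4-O6 is 1.56 Å long (0.79).

Next the saddle point itself, again around C4. Where does the transition state lie? The transition state lies at 51% of the stretch of the path in which the bonds change. How far have C4-S7 and C4-O6 come there, by bond order, as a pair? The two forming and breaking bonds have made 54% of their change in bond order at the transition state, on average: by that measure (under 40% early, over 60% late) it is central; where it lies on the way, in per cent of the stretch, is another measure. And how high is the barrier? The climb to the saddle point comes out as a 38.7 kcal/mol barrier in electronic energy above the minimum at the reactant end of the path at B3LYP-D3(BJ)/def2-SVP in the gas phase. Beside it stands a 39.4 kcal/mol barrier in electronic energy above the minimum at the reactant end of the path at ωB97M-V/def2-TZVP//B3LYP-D3(BJ)/def2-SVP in the gas phase.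

Back to C4-S7 and C4-O6 at that saddle point. 51% into the stretch of the path in which the bonds change, the electronic energy at B3LYP-D3(BJ)/def2-SVP in the gas phase stands at 38.7 kcal/mol above the minimum at the reactant end of the path; C4-S7 is 2.24 Å long (bond order 0.58), C4-O6 is 1.82 Å long (0.47). The point at 51% of that stretch is not the path's end: its energy stands 48.3 kcal/mol above the minimum at the product end of the path. The step has a -9.6 kcal/mol reaction energy in electronic energy between the minima at the two ends of the path at B3LYP-D3(BJ)/def2-SVP in the gas phase.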